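The bonds to be made and broken are named by the atom labels of the reaction `C[C:5](C)(c1cc(F)cc(F)c1)[c:7]1[n:2][o:1][c:6](=O)[o:3]1>>C[C:5](C)(c1cc(F)cc(F)c1)[N:2]=[C:7]=[O:3].O=[C:6]=[O:1]`. The step drawn here, read from left to right, is a loss of carbon dioxide from a dioxazolone to an isocyanate (the Lossen type). C5-N2 is the new bond between heavy atoms of the two ends of the drawing, and C5-C7, N2-O1 and C6-O3 break. The reactant side is a single molecule, `C[C:5](C)(c1cc(F)cc(F)c1)[c:7]1[n:2][o:1][c:6](=O)[o:3]1`, built around a ring of five atoms: two carbons, two oxygens and one nitrogen. Within that ring, O1 links N2 to C6, and O3 links C6 to C7. C6 also bears a carbonyl oxygen outside the ring. C5 is attached to C7 and carries two methyl groups and a phenyl ring with two fluorine atoms meta to each other. The product side holds two molecules. Breaking N2-O1 and C6-O3 opens the ring at two places and divides its atoms into two sets: N2, C7 and O3 in one, C6 and O1 in the other. The first set belongs to the isocyanate `C[C:5](C)([N:2]=[C:7]=[O:3])c1cc(F)cc(F)c1`, in which N2 is doubly bonded to C7 and C7-O3 rises to a double bond. At C5, the bond to carbon C7 of the reactant is replaced by a bond to nitrogen N2. The second set, with the carbonyl oxygen, makes up the carbon dioxide `O=[C:6]=[O:1]`, where O1-C6 rises to a double bond. Everything here is at B3LYP-D3(BJ)/def2-SVP in the gas phase, the geometries and harmonic frequencies too; in this class one molecule becomes two; both reaction energies are differences between the separate, relaxed molecules of the two sides, product side less reactant side. This step's reaction energy: -42.1 kcal/mol in electronic energy, -44.9 kcal/mol with zero-point energy; the correction is -2.8 kcal/mol. Every vibration keeps some energy even at absolute zero, its zero-point energy; one molecule ends as two, so some vibrations have turned into free motion, and the product side holds less zero-point energy. Over 8,144 computed steps of every class in which one molecule becomes two (up to 24 non-hydrogen atoms), the corrections have their median at -3.8 kcal/mol; -5.0 kcal/mol to -2.4 kcal/mol holds four in five; for any such step of a class not counted here: take 3.8 kcal/mol off its electronic reaction energy; margin 1.4 kcal/mol. Within the class, over 256 counted steps, the correction has its median at -2.6 kcal/mol; -2.8 kcal/mol to -2.5 kcal/mol holds four of five; the step told here stands at the lower end of that range. On a further step of the class the estimate of the reaction energy with zero-point energy is its electronic reaction energy less 2.6 kcal/mol, give or take 0.2 kcal/mol (how far that range reaches from its median); neither margin says how accurate a reaction energy is at this level: each measures the spread of the correction. This step by the coarser rule: -45.9 kcal/mol, against -44.9 kcal/mol from the calculation, a gap of 1.0 kcal/mol, inside that rule's margin of 1.4 kcal/mol. By the class's rule the estimate is -42.1 kcal/mol less 2.6 kcal/mol, or -44.7 kcal/mol: a gap of 0.2 kcal/mol to the computed -44.9 kcal/mol, inside that rule's margin of 0.2 kcal/mol; here the class's rule comes nearer.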